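Look at the drawing with me and ask what sits at the reacting atoms: `C[C:5]#[N+:8][N-:4]/[C:9](C)=[N:3]/C1OCCO1>>C[c:5]1[n:8][n:4][c:9](C)[n:3]1C1OCCO1`. The step drawn here, read from left to right, is a ring closure of an N-imidoyl nitrile imine to a 4H-1,2,4-triazole.

Take the left side. What does C5 carry? A methyl group, and a triple bond to N8. N8 bears the positive formal charge and its neighbour N4 the negative one. N4 is joined by a single bond to C9, which carries the second methyl group and a double bond to N3. And what sits on N3? A five-membered ring with two oxygens, attached through the carbon that stands between those oxygens. That carbon also holds a hydrogen.

Which bond is new? C5-N3 forms, and you can see that it joins the two ends of the chain C5, N8, N4, C9, N3. What happens along that chain? C5-N8 drops to a double bond, N4-C9 rises to a double bond, and C9-N3 drops to a single bond. Where do the formal charges go? The triazole as drawn has none. In it, N3 is bonded to three carbons: C5, C9 and the carbon between the two oxygens.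

All barriers rest on electronic energies from B3LYP-D3(BJ)/def2-SVP; barriers are heights above the reactant at its lowest located minimum; every structure stays as optimised in the gas phase; a solvent model changes the energy alone. From the gas phase to a conductor-like polarizable continuum model of acetonitrile this step's barrier goes from 4.3 kcal/mol to 5.8 kcal/mol: a change of +1.5 kcal/mol. With 44 steps of this class counted, a median shift of +0.9 kcal/mol is found, and a span of +0.3 kcal/mol to +1.4 kcal/mol for eight of ten; this step belongs to those counted and lies above that span. When a further step of the class is taken up, the class's rule gives that step's barrier in the conductor-like model of acetonitrile as the one in the gas phase plus 0.9 kcal/mol, in most cases within 0.6 kcal/mol, the span's greatest distance from the median; such a margin leaves the continuum model's own error aside; more than half of the median shift is margin here (0.6 kcal/mol of 0.9 kcal/mol): the direction carries to a further step, the size much less so. Carried out on this step, the rule gives 4.3 kcal/mol plus 0.9 kcal/mol, that is 5.2 kcal/mol; computed in the conductor-like model of acetonitrile, the barrier is 5.8 kcal/mol, so that 0.6 kcal/mol lies between the two, inside the margin; the barrier in the gas phase, left as it is, lies 1.5 kcal/mol from the value computed in the conductor-like model of acetonitrile; the margin goes by the span's longer side, so a step past the end that lies nearer the median may still be inside it.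

How often such an estimate holds was counted on some computed cases of the class; for further cases it may hold less often.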